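`Fc1cccc([C:1]([CH2:2][C:8](=[O:7])[O-:6])=[O:5])c1`

Let us start with what sits on the reacting atoms. C2 is a methylene carbon with two neighbours that matter: C1 on one side and C8 on the other. C1 carries the ketone oxygen O5 and a benzene ring with a fluorine meta to the point of attachment. C8 carries O6 and O7, and that carboxylate group holds the formal negative charge, drawn on O6. We write the step out on the board: `Fc1cccc([C:1]([CH2:2][C:8](=[O:7])[O-:6])=[O:5])c1>>[O:7]=[C:8]=[O:6].Fc1cccc([C:1](=[CH2:2])[O-:5])c1`. As drawn, from left to right, this step is a loss of carbon dioxide from a beta-keto carboxylate.

Reading across the arrow, C8-C2 breaks. C2-C1 rises to a double bond. C1-O5 drops to a single bond. O6-C8 rises to a double bond. The formal negative charge now stands on O5, and C8 leaves with O6 and O7 as a neutral molecule of carbon dioxide.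

What can we make of this from the structures alone? The forecaster reasoned that the carbonyl at C1 would take up the developing negative charge. It expected the aryl ring to lower the barrier through conjugation with the forming enolate. It expected the meta fluorine to lower the barrier further by inductive withdrawal. The forecaster argued that the well solvated carboxylate would keep the barrier from collapsing. The forecaster reasoned that the lost carbon-carbon bond and the less stabilized enolate would be set against the two strong double bonds of carbon dioxide. The forecaster expected the separated products to lie above the carboxylate in electronic energy. The aryl ring and the fluorine should ease that penalty.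

From here on, what follows is electronic energy at ωB97M-V/def2-TZVP on geometries from B3LYP-D3(BJ)/ma-def2-SVP (with p functions on hydrogen) in a conductor-like polarizable continuum model of water, with each barrier counted from the reactant at its lowest located minimum, wherever nothing else is named; the geometries were optimised in that medium too. How high is the saddle point above the carboxylate? The calculation finds a 23.1 kcal/mol barrier above the reactant at its lowest located minimum, in electronic energy at ωB97M-V/def2-TZVP//B3LYP-D3(BJ)/ma-def2-SVP (with p functions on hydrogen) in a conductor-like polarizable continuum model of water. On the height of this climb: the blind forecast of 24.0 kcal/mol for the barrier in electronic energy above the reactant at its lowest located minimum at ωB97M-V/def2-TZVP//B3LYP-D3(BJ)/ma-def2-SVP (with p functions on hydrogen) in a conductor-like polarizable continuum model of water was 0.9 kcal/mol too high, which counts as a hit.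

Now we walk through the kinds of energy, one column at a time, starting from that bare electronic figure. Zero-point energy brings us to a 20.7 kcal/mol barrier above the reactant at its lowest located minimum, in electronic energy with zero-point energy at ωB97M-V/def2-TZVP//B3LYP-D3(BJ)/ma-def2-SVP (with p functions on hydrogen) in a conductor-like polarizable continuum model of water. Enthalpy gives a 21.1 kcal/mol barrier above the reactant at its lowest located minimum, in enthalpy at ωB97M-V/def2-TZVP//B3LYP-D3(BJ)/ma-def2-SVP (with p functions on hydrogen) in a conductor-like polarizable continuum model of water. Harmonic free energy comes out as a 19.9 kcal/mol barrier above the reactant at its lowest located minimum, in free energy (harmonic, 1 atm) at ωB97M-V/def2-TZVP//B3LYP-D3(BJ)/ma-def2-SVP (with p functions on hydrogen) in a conductor-like polarizable continuum model of water. With the low modes after Grimme we write down a 20.2 kcal/mol barrier above the reactant at its lowest located minimum, in free energy (low modes after Grimme, 1 atm) at ωB97M-V/def2-TZVP//B3LYP-D3(BJ)/ma-def2-SVP (with p functions on hydrogen) in a conductor-like polarizable continuum model of water. For a dissolved species, the standard state is the reference pressure or concentration at which its free energy is quoted. Changing that reference for the harmonic free energy, we have a 19.9 kcal/mol barrier above the reactant at its lowest located minimum, in free energy (harmonic, 1 M) at ωB97M-V/def2-TZVP//B3LYP-D3(BJ)/ma-def2-SVP (with p functions on hydrogen) in a conductor-like polarizable continuum model of water. The same change under the low-mode treatment leaves us with a 20.2 kcal/mol barrier above the reactant at its lowest located minimum, in free energy (low modes after Grimme, 1 M) at ωB97M-V/def2-TZVP//B3LYP-D3(BJ)/ma-def2-SVP (with p functions on hydrogen) in a conductor-like polarizable continuum model of water.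

Now we keep the geometries and swap the electronic method. Keeping the structures of the saddle point and of the minima on both sides as B3LYP-D3(BJ)/ma-def2-SVP (with p functions on hydrogen) gave them, the barrier in electronic energy above the reactant at its lowest located minimum in a conductor-like polarizable continuum model of water is 23.5 kcal/mol at B3LYP-D3(BJ)/ma-def2-SVP (with p functions on hydrogen), 22.6 kcal/mol at M06-2X/def2-TZVP, 21.9 kcal/mol at PBE0-D3(BJ)/def2-TZVP, 22.8 kcal/mol at ωB97X-D/def2-TZVP and 23.1 kcal/mol at ωB97M-V/def2-TZVP.

The medium is the last column on our board. Going from the gas phase to a conductor-like polarizable continuum model of water at B3LYP-D3(BJ)/ma-def2-SVP (with p functions on hydrogen), both on the geometries optimised in a conductor-like polarizable continuum model of water, in electronic energy, raises the barrier, counted from the reactant at its lowest located minimum, by 10.5 kcal/mol. Beside that entry we write the other two media. Going from the gas phase to a conductor-like polarizable continuum model of acetonitrile at B3LYP-D3(BJ)/ma-def2-SVP (with p functions on hydrogen), both on the geometries optimised in a conductor-like polarizable continuum model of water, in electronic energy, raises the barrier, counted from the reactant at its lowest located minimum, by 10.3 kcal/mol. Going from the gas phase to a conductor-like polarizable continuum model of dichloromethane at B3LYP-D3(BJ)/ma-def2-SVP (with p functions on hydrogen), both on the geometries optimised in a conductor-like polarizable continuum model of water, in electronic energy, raises the barrier, counted from the reactant at its lowest located minimum, by 9.3 kcal/mol.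

Where does the step lead? The path closes with a reaction energy of 19.2 kcal/mol between the minima at the two ends of the path, in electronic energy at ωB97M-V/def2-TZVP//B3LYP-D3(BJ)/ma-def2-SVP (with p functions on hydrogen) in a conductor-like polarizable continuum model of water. Its companion entry is a reaction energy of 21.6 kcal/mol between the minima at the two ends of the path, in electronic energy at B3LYP-D3(BJ)/ma-def2-SVP (with p functions on hydrogen) in a conductor-like polarizable continuum model of water. We also write a reaction energy of 22.8 kcal/mol between the separate, relaxed molecules of the two sides, in electronic energy at ωB97M-V/def2-TZVP//B3LYP-D3(BJ)/ma-def2-SVP (with p functions on hydrogen) in a conductor-like polarizable continuum model of water. The blind forecast of 4.0 kcal/mol for the reaction energy in electronic energy between the separate, relaxed molecules of the two sides at ωB97M-V/def2-TZVP//B3LYP-D3(BJ)/ma-def2-SVP (with p functions on hydrogen) in a conductor-like polarizable continuum model of water was 18.8 kcal/mol too low.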